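Read as drawn, `COC(=O)[c:1]1[n:10][n:8][cH:11][n:5][n:6]1.CCOC(=O)[C:3]#[CH:9]>>CCOC(=O)[C:3]1=[CH:9][C@@:1]2(C(=O)OC)[N:10]=[N:8][C@@H:11]1[N:5]=[N:6]2` places a methyl ester group on C1 and a hydrogen on C11 of one reactant, and an ethyl ester group on C3 and a hydrogen on C9 of the other. The step drawn here, read from left to right, is a Diels-Alder reaction of an azine with an alkyne.

The azine, `COC(=O)[c:1]1[n:10][n:8][cH:11][n:5][n:6]1`, is a tetrazine: a six-membered ring of four nitrogen atoms and two carbon atoms, in which a pair of nitrogens separates the two carbons on each side, N10 and N8 on one and N6 and N5 on the other. The alkyne, `[CH:9]#[C:3]C(=O)OCC`, is the ethyl ester of propiolic acid, with its triple bond between C3 and the terminal carbon C9. The single product, `CCOC(=O)[C:3]1=[CH:9][C@:1]2(C(=O)OC)[N:6]=[N:5][C@H:11]1[N:8]=[N:10]2`, is bicyclic: C1 and C11 are its bridgeheads, linked by three bridges of two atoms each, C9 and C3, N10 and N8, N6 and N5.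

Two new bonds appear on the product side: C1-C9 forms, and C11-C3 forms. The azine carbon with the ester group is joined to the alkyne carbon with the hydrogen, and the azine carbon with the hydrogen to the alkyne carbon with the ester group. C9 stands between the two ester-bearing carbons in the product. The drawing shows no pair of atoms losing its connection; the remaining changes are changes of bond order. C9-C3 becomes a double bond. C1-N6, C1-N10, N5-C11 and N8-C11 each drop to a single bond, while N6-N5 and N10-N8 each rise to a double bond. The product is drawn with a defined configuration at C1 and C11.

Both reaction energies are differences between the separate, relaxed molecules of the two sides, product side less reactant side; throughout this class two molecules become one; everything here is at B3LYP-D3(BJ)/def2-SVP in the gas phase, the geometries and harmonic frequencies too. In electronic energy the reaction energy is -52.3 kcal/mol, with zero-point energy -49.2 kcal/mol: this step's correction comes to +3.1 kcal/mol. Zero-point energy is what vibrations hold even at absolute zero, and the correction is its change from the reactant side to the product side; where two molecules join, part of their translation and rotation turns into new vibrations, which add to the product side's zero-point energy. Whatever the class, over 30,156 computed steps in which two molecules become one, the largest with 28 non-hydrogen atoms, the corrections have their median at +4.5 kcal/mol; +3.4 kcal/mol to +5.6 kcal/mol holds four in five; for a step whose class is not counted, that gives the rule by the count of molecules: electronic reaction energy plus 4.5 kcal/mol, margin 1.1 kcal/mol. That margin comes from the classes counted, most of them cycloadditions, and holds less often outside them. Narrowed to this class (182 counted steps) the median correction is +3.5 kcal/mol and four in five fall between +3.0 kcal/mol and +3.9 kcal/mol; the step told here stands inside that range. On a further step of the class the estimate of the reaction energy with zero-point energy is its electronic reaction energy plus 3.5 kcal/mol, with a margin of 0.5 kcal/mol, and at least four in five of the counted corrections lie that near the median; a margin here is on the correction alone, not on the reaction energy's own accuracy. For this step the estimate by the count of molecules is -47.8 kcal/mol, the computed value -49.2 kcal/mol: 1.4 kcal/mol away, outside the count's margin of 1.1 kcal/mol. With the class known, -52.3 kcal/mol plus 3.5 kcal/mol comes to -48.8 kcal/mol, which leaves 0.4 kcal/mol to the computed -49.2 kcal/mol, inside the class's margin of 0.5 kcal/mol; here the class's rule comes nearer.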